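Start with the drawn molecule, `CS(=O)(=O)[c:13]1cc[c:3]([O:8][CH2:11][CH:5]=[CH2:1])[cH:2][cH:4]1`. It is a benzene ring with two groups set across from each other. C3 carries the oxygen O8, and O8 carries an allyl chain that runs C11, C5, C1, with C1 as its terminal methylene. C13, opposite C3, carries the methylsulfonyl group. C2 is the ring carbon next to C3 and still bears its hydrogen. C4 stands between C2 and C13.

What must happen to reach the product? The product is `[CH2:11]=[CH:5][CH2:1][C@H:2]1[CH:4]=[C:13](S(C)(=O)=O)[CH:12]=[CH:10][C:3]1=[O:8]`, a six-membered ring ketone. C1 is now bonded to C2, and the chain hangs from the ring by that end. Reading the two drawings against each other, C2-C1 forms and O8-C11 breaks. C3-O8 rises to a double bond and becomes the ketone. C11-C5 rises to a double bond, and C5-C1 drops to a single bond, so C11 is the new terminal methylene. In the ring, C2-C3 drops to a single bond, and C4-C13 rises to a double bond that keeps the methylsulfonyl group on one of its carbons.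

Where, then, is the fork? Both paths start from this one structure and reach this one product. Both make C2-C1 and break O8-C11. Six atoms form the ring of the transition state: C2, C3, O8, C11, C5 and C1. The paths differ by name alone, for that ring is a chair on one path and a boat on the other.

What should tell a chair from a boat? The forecaster reasoned that the methylsulfonyl group would be too remote from the forming bond to discriminate between them. The forecaster pictured C5 and its hydrogen over the ring in the boat, with eclipsing and filled orbitals brought close. It reasoned that the chair would keep the allyl fragment staggered, and that it would give the forming and breaking bonds good overlap. The ring should hold C2, C3 and O8 close to coplanar, and that should flatten both transition states. The forecaster judged that this would shrink the difference but leave it in place. The forecaster expected that the chair path would have the lower barrier, by a gap it was ready to name.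

Barriers are counted from the reactant at its lowest located minimum; unless something else is named they are given in electronic energy, in the gas phase, at ωB97M-V/def2-TZVP//B3LYP-D3(BJ)/def2-SVP. On the order of the two barriers, the blind forecast that the chair path would have the lower barrier holds: the barrier in electronic energy above the reactant at its lowest located minimum at ωB97M-V/def2-TZVP//B3LYP-D3(BJ)/def2-SVP in the gas phase on the chair path, 40.7 kcal/mol, is lower than that on the boat path, 45.0 kcal/mol. The blind forecast of 3.5 kcal/mol for the gap by which the chair path would lie below the other, both barriers taken in electronic energy above the reactant at its lowest located minimum at ωB97M-V/def2-TZVP//B3LYP-D3(BJ)/def2-SVP in the gas phase, came out 0.8 kcal/mol too small, which counts as a hit.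

How far have the bonds moved at each saddle point? The bond orders are of Wiberg's kind, in the IAO basis, at B3LYP-D3(BJ)/def2-SVP. The optimised chair structure has a synchronicity of 0.70 at the chair transition state, and at the chair transition state, O8-C11 is further along than C2-C1. The boat structure comes to a synchronicity of 0.65 at the boat transition state, and O8-C11 is further along than C2-C1 at the boat transition state.

Where along the path do these structures stand? The transition state is central in both paths. Set side by side, the two paths are about the same in the mean share of their change in bond order that the two forming and breaking bonds have made, the share of its change in bond order that C2-C1 has made and the share of its change in bond order that O8-C11 has made, all at the transition state.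

Now for the verdict on the two paths. In the calculation, the barrier in electronic energy above the reactant at its lowest located minimum at ωB97M-V/def2-TZVP//B3LYP-D3(BJ)/def2-SVP in the gas phase of the boat path lies 4.3 kcal/mol above that of the chair path. The chair path is favoured over the boat path, of the paths computed.

What of the two ends of the reaction? Computed for the separate molecules, the reaction energy in electronic energy between the separate, relaxed molecules of the two sides at ωB97M-V/def2-TZVP//B3LYP-D3(BJ)/def2-SVP in the gas phase on the chair path, 10.7 kcal/mol, and that on the boat path, 10.7 kcal/mol, are about the same.

A last question is how far the gap hangs on the method. The barrier in electronic energy above the reactant at its lowest located minimum at B3LYP-D3(BJ)/def2-SVP in the gas phase on the boat path, 38.1 kcal/mol, is higher than that on the chair path, 34.9 kcal/mol.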